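One partner, `[S-:3][N+:4]#[C:9]C1OCCO1`, has a saturated five-membered ring with two oxygen atoms. That ring sits on C9. C9 is triple-bonded to N4, and N4 is bonded to the terminal S3; as drawn, N4 bears a formal plus charge and S3 a formal minus charge. The other partner, `[O:7]=[CH:5]c1ncco1`, has a five-membered ring with one oxygen and one nitrogen atom. The ring carbon between those two atoms bears an aldehyde group, whose carbon is C5 and whose oxygen is O7. With the labels in place, the reaction as drawn is `C1COC([C:9]#[N+:4][S-:3])O1.c1coc([CH:5]=[O:7])n1>>c1coc([C@H:5]2[C:9](C3OCCO3)=[N:4][S:3][O:7]2)n1`.

The step drawn here, read from left to right, is a 1,3-dipolar cycloaddition of a nitrile sulfide to a carbonyl group. This way round is one of two ways in which these two partners could add; calculation alone does not settle which way such partners take in an experiment.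

The drawing asks for two new bonds. C9-C5 forms between the two carbons, and S3-O7 forms between the sulfur and the aldehyde oxygen. C5-O7 drops to a single bond. C9-N4 is drawn triple in the reactant and double in the product. The product as drawn has a third five-membered ring. Its members are C5, C9, N4, S3 and O7. The two rings that the partners brought along stay intact, one on C9 and the other on C5, and C5 keeps its hydrogen. The drawing gives no energies and no distances, and those are what the path has to supply.

For the account that begins here, what follows is electronic energy at B3LYP-D3(BJ)/def2-SVP in the gas phase, with each barrier counted from the complex of the two partners, wherever nothing else is named. Throughout, by bond order is meant the Wiberg bond order in the IAO basis, by charge the IAO charge. The path runs in one stage.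

The pairs of atoms to look at are C9 with C5, and S3 with O7. 3% of the way along the stretch of the path in which the bonds change, the electronic energy at B3LYP-D3(BJ)/def2-SVP in the gas phase lies 8.8 kcal/mol above the complex of the two partners; C9-C5 measures 2.57 Å (bond order 0.06), S3-O7 measures 2.92 Å (0.05).

Where does the transition state lie? The transition state lies at 55% of the stretch of the path in which the bonds change.

Is that transition state early or late? Early or late is judged here by the bond orders: on average the two forming bonds have come 42% of their way at the transition state (early under 40%, late over 60%), which makes it central; the place on the way, in per cent of the stretch, is a second measure.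

How high is the barrier? The calculation gives a 20.2 kcal/mol barrier above the complex of the two partners, in electronic energy at B3LYP-D3(BJ)/def2-SVP in the gas phase. Beside it stands a 20.7 kcal/mol barrier above the complex of the two partners, in electronic energy at ωB97M-V/def2-TZVP//B3LYP-D3(BJ)/def2-SVP in the gas phase.

What separates C9 from C5, and S3 from O7, on the product side of the transition state? 76% of the way along the stretch of the path in which the bonds change, the electronic energy at B3LYP-D3(BJ)/def2-SVP in the gas phase lies 13.4 kcal/mol above the complex of the two partners; C9-C5 measures 1.64 Å (bond order 0.81), S3-O7 measures 2.21 Å (0.58).

From the point at 76% of that stretch the energy has 20.1 kcal/mol yet to fall to the minimum at the product end of the path. For the step as a whole, the computed value is a -6.7 kcal/mol reaction energy between the minima at the two ends of the path, in electronic energy at B3LYP-D3(BJ)/def2-SVP in the gas phase. With the geometries unchanged, a better level, ωB97M-V/def2-TZVP, gives this step a reaction energy of -21.5 kcal/mol.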